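I start with the ring and what hangs on it: `Cc1ccc([C:3]2=[CH:7][CH:5]=[CH:4][C@@H:8]2[SiH3:6])cc1>>Cc1ccc([C:3]2=[CH:8][C@@H:4]([SiH3:6])[CH:5]=[CH:7]2)cc1`. The ring is a five-membered carbon ring. The silyl group stands on C8, the one saturated ring carbon. C8 has two ring neighbours, C3 and C4. C3 carries the tolyl group, and the methyl group of that tolyl group stands para to the bond to C3. C4, C5 and C7 each carry one hydrogen. On the left, the double bonds are C3-C7 and C4-C5. On the right, they are C3-C8 and C5-C7, and the silyl group stands on C4.

As drawn, from left to right, this step is a [1,5]-sigmatropic shift of a silyl group around a cyclopentadiene ring.

I take the bonds one by one. Si6-C8 breaks. Si6-C4 forms. C8-C3 rises to a double bond. C5-C7 rises to a double bond. C4-C5 drops to a single bond. C7-C3 drops to a single bond. I commit to that list.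

Now for what one could expect from the structures alone. The forecaster reasoned that a large and polarizable silicon should migrate easily. It reasoned that the ring would hold C8 and C4 close together. From that it guessed a value for the barrier. The forecaster reasoned that the tolyl group would be conjugated with the diene at both ends of the step. It concluded that the transition state should be central. The forecaster mistakenly thought that a mirror symmetry of the ring would relate the old and the new silicon-carbon bonds, but the tolyl group on C3 breaks that symmetry. From that premise it reasoned that the two bonds would change together. It expected a single stage through one transition state, with no intermediate.

Now the path, and I need the ground rules for it. The level is B3LYP-D3(BJ)/def2-SVP in the gas phase and the energies are given in electronic energy, unless something else is named; a barrier is counted from the minimum at the reactant end of the path. Bond orders are Wiberg bond orders in the IAO basis.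

I go forward from the reactant end and watch Si6-C4 and Si6-C8. 2% into the stretch of the path in which the bonds change, the electronic energy at B3LYP-D3(BJ)/def2-SVP in the gas phase stands at 3.7 kcal/mol above the minimum at the reactant end of the path; Si6-C4 is 2.53 Å long (bond order 0.08), Si6-C8 is 1.94 Å long (0.78).

Where does the transition state lie? The transition state comes at 45% of the stretch of the path in which the bonds change.

How high is it? The climb comes out as a 14.9 kcal/mol barrier in electronic energy above the minimum at the reactant end of the path at B3LYP-D3(BJ)/def2-SVP in the gas phase. Beside it stands a 12.8 kcal/mol barrier in electronic energy above the minimum at the reactant end of the path at ωB97M-V/def2-TZVP//B3LYP-D3(BJ)/def2-SVP in the gas phase.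

I check the height: the blind forecast of 14.0 kcal/mol for the barrier in electronic energy above the minimum at the reactant end of the path at B3LYP-D3(BJ)/def2-SVP in the gas phase lies 0.9 kcal/mol under the calculated value and counts as a hit. The blind forecast that the transition state would be central holds: judged by how far the bond changes have come, the transition state is central. As to sequence, the forecast that the two bonds would change together along the path is left without a verdict here. The forecast that the path would run in one stage holds: along the path the bonds change in one stage.

I go on past the saddle point and look again at Si6-C4 and Si6-C8. 76% into the stretch of the path in which the bonds change, the electronic energy at B3LYP-D3(BJ)/def2-SVP in the gas phase stands at 7.9 kcal/mol above the minimum at the reactant end of the path; Si6-C4 is 1.96 Å long (bond order 0.74), Si6-C8 is 2.45 Å long (0.11).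

The point at 76% of that stretch is not the path's end: its energy stands 6.1 kcal/mol above the minimum at the product end of the path. The balance is a 1.8 kcal/mol reaction energy in electronic energy between the minima at the two ends of the path at B3LYP-D3(BJ)/def2-SVP in the gas phase.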